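The 4-acetylphenyl member: `CC(=O)c1ccc([C:8]2=[C:3](Cl)[C:5](=[O:10])[C:4](=[O:9])[O:7]2)cc1>>CC(=O)c1ccc([C:8]([C:3](Cl)=[C:5]=[O:10])=[O:7])cc1.[C-:4]#[O+:9]`

The oxazol-2-yl member: `Cl[C:3]1=[C:8](c2ncco2)[O:7][C:4](=[O:9])[C:5]1=[O:10]>>[O+:9]#[C-:4].Cl[C:3]([C:8](c1ncco1)=[O:7])=[C:5]=[O:10]`

The two reactions shown share their class: either one, taken from left to right as drawn, is a loss of carbon monoxide from a furan-2,3-dione to an alpha-oxoketene.

One swap separates the two structures: the group on C8 in the 4-acetylphenyl member is a benzene ring with an acetyl group para to C8, and in the oxazol-2-yl member it is an oxazole ring, joined through the carbon between its ring oxygen and ring nitrogen.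

Left-hand side, both members: one molecule, a five-membered ring with one ring oxygen, two adjacent carbonyl groups and a chlorine. Ring order, for my notes: O7, C4 carrying O9, C5 carrying O10, C3 carrying the chlorine, C8, back to O7, with a double bond between C3 and C8.

Right-hand side, both members: two molecules. C4 and O9 are carbon monoxide. The other molecule is an open chain: C8 is a ketone carbon carrying O7, and C3, still carrying the chlorine, links C8 to C5, with C3, C5 and O10 making up the ketene unit.

Bonds, the same in both members: O7-C4 and C4-C5 break, and no new pair of atoms is joined. Among atoms that stay bonded, O7-C8 rises to a double bond, C5-C3 rises to a double bond, C3-C8 drops to a single bond, and C4-O9 rises to a triple bond.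

The swapped group sits directly on C8 on both sides, an atom whose bonds change: a ring carbon on the left, the ketone carbon on the right. C8 is bonded to O7, one end of O7-C4.

Both reaction energies are defined alike: the difference between the separate, relaxed molecules of the two sides, with the left-hand side subtracted; the same structures, those optimised at B3LYP-D3(BJ)/def2-SVP, are used at both levels; lower means more negative or less positive, and a lower member is named only where the two differ by more than 1.0 kcal/mol; what is compared throughout is the electronic reaction energy in the gas phase.

For the reaction energy at B3LYP-D3(BJ)/def2-SVP the calculation returns 28.8 kcal/mol for the 4-acetylphenyl member and 26.2 kcal/mol for the oxazol-2-yl member; the oxazol-2-yl member's reaction energy is the lower of the two, by 2.6 kcal/mol.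

The 4-acetylphenyl member's reaction energy at B3LYP-D3(BJ)/def2-TZVP amounts to 22.2 kcal/mol, the oxazol-2-yl member's to 19.7 kcal/mol: the oxazol-2-yl member is lower in reaction energy by 2.5 kcal/mol.

On paper, the oxazol-2-yl member's reaction forwards and the 4-acetylphenyl member's backwards add up to an exchange, whose energy is the oxazol-2-yl member's reaction energy less the 4-acetylphenyl member's.

On going from B3LYP-D3(BJ)/def2-SVP to B3LYP-D3(BJ)/def2-TZVP the reaction energy of the 4-acetylphenyl member shifts by -6.6 kcal/mol, the one of the oxazol-2-yl member by -6.5 kcal/mol: the difference goes from -2.6 kcal/mol to -2.5 kcal/mol, a change of 0.1 kcal/mol.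

The count for this class covers 345 pairs built from 238 reactions: a reaction energy shifts by 6.5 kcal/mol in the median, a difference by 0.3 kcal/mol (sizes only); eight in ten differences change by 0.7 kcal/mol at most; a lower member can be named at B3LYP-D3(BJ)/def2-SVP in 200 pairs: at B3LYP-D3(BJ)/def2-TZVP the same member is lower in 190, the other in none, and the call is too close in 10; this pair was itself counted.

Given a further pair from this class, take the difference at B3LYP-D3(BJ)/def2-TZVP to be its value at B3LYP-D3(BJ)/def2-SVP: within 0.7 kcal/mol of that value eight times out of ten; the ranking is kept in 190 of 200 ranked pairs; the 0.3 kcal/mol of a difference compares with 6.5 kcal/mol for a reaction energy on its own: at least double; the 0.7 kcal/mol reflects how the differences scatter, not how accurate either level is.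

Held against that rule, this pair's difference changes by 0.1 kcal/mol, within the rule's 0.7 kcal/mol; the ranking is the same both times: the oxazol-2-yl member lies lower at B3LYP-D3(BJ)/def2-SVP and at B3LYP-D3(BJ)/def2-TZVP.

How often such an estimate holds was counted on some computed cases of the class; for further cases it may hold less often.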